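The question is how high the barrier of the step `[N-:4]=[N+:1]=[O:3].C=CC[CH:5]=[CH2:2]>>C=CC[C@@H:5]1[O:3][N:1]=[N:4][CH2:2]1` stands, and how far that number differs from one level of theory to another on a single set of geometries.

On the alkene side, C5 carries an allyl group of three carbons and one hydrogen, while C2 is a methylene end with two hydrogens and no other group. The allyl group holds the other carbon-carbon double bond, which carries no label and stands unchanged in the product. On the other partner, O3 is a terminal atom bonded to the central N1, which bears the formal positive charge, and N4 is the other terminal atom, with the formal negative charge. Two bonds form, O3-C5 and N4-C2. C5-C2 drops to a single bond, and O3-N1 drops to a single bond. The product is a five-membered ring of C5, O3, N1, N4 and C2, with the allyl group still on C5.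

The step drawn here, read from left to right, is a 1,3-dipolar cycloaddition of nitrous oxide to an alkene.

The saddle point and the minima on both sides were optimised at B3LYP-D3(BJ)/def2-SVP, and every other level here is a single point on those geometries. At the saddle point the reacting atoms form a ring of five atoms. How high is the barrier at the geometry's own level? What do the other levels give? How far does each of them stand from the first?

The level is B3LYP-D3(BJ)/def2-SVP in the gas phase, the energies are given in electronic energy and a barrier is counted from the separated molecules, unless something else is named. The step has a barrier that comes to 22.6 kcal/mol above the separated molecules, in electronic energy at B3LYP-D3(BJ)/def2-SVP in the gas phase. Now the single points, taken in turn. The opening one brings a barrier that comes to 24.5 kcal/mol above the separated molecules, in electronic energy at B3LYP/6-31G(d)//B3LYP-D3(BJ)/def2-SVP in the gas phase. The next single point returns a barrier that comes to 27.1 kcal/mol above the separated molecules, in electronic energy at B3LYP/def2-SVP//B3LYP-D3(BJ)/def2-SVP in the gas phase. A third gives a barrier that comes to 25.6 kcal/mol above the separated molecules, in electronic energy at B3LYP-D3(BJ)/def2-TZVP//B3LYP-D3(BJ)/def2-SVP in the gas phase. The fourth yields a barrier that comes to 27.2 kcal/mol above the separated molecules, in electronic energy at M06-2X/6-311+G(d,p)//B3LYP-D3(BJ)/def2-SVP in the gas phase. The series closes with a barrier that comes to 30.5 kcal/mol above the separated molecules, in electronic energy at M06-2X/def2-TZVP//B3LYP-D3(BJ)/def2-SVP in the gas phase.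

How does the ring stand against the two starting molecules? The step has a reaction energy that comes to -10.4 kcal/mol between the separate, relaxed molecules of the two sides, in electronic energy at B3LYP-D3(BJ)/def2-SVP in the gas phase. The opening single point brings a reaction energy that comes to -11.0 kcal/mol between the separate, relaxed molecules of the two sides, in electronic energy at B3LYP/6-31G(d)//B3LYP-D3(BJ)/def2-SVP in the gas phase. The next returns a reaction energy that comes to -5.7 kcal/mol between the separate, relaxed molecules of the two sides, in electronic energy at B3LYP/def2-SVP//B3LYP-D3(BJ)/def2-SVP in the gas phase. A third gives a reaction energy that comes to -6.4 kcal/mol between the separate, relaxed molecules of the two sides, in electronic energy at B3LYP-D3(BJ)/def2-TZVP//B3LYP-D3(BJ)/def2-SVP in the gas phase. The fourth yields a reaction energy that comes to -16.0 kcal/mol between the separate, relaxed molecules of the two sides, in electronic energy at M06-2X/6-311+G(d,p)//B3LYP-D3(BJ)/def2-SVP in the gas phase. The series closes with a reaction energy that comes to -12.8 kcal/mol between the separate, relaxed molecules of the two sides, in electronic energy at M06-2X/def2-TZVP//B3LYP-D3(BJ)/def2-SVP in the gas phase.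

What remains is the distance of each barrier from the one at the geometry's own level, in the same order. Beginning with the opening single point, set against B3LYP-D3(BJ)/def2-SVP, B3LYP/6-31G(d)//B3LYP-D3(BJ)/def2-SVP raises the barrier, counted from the separated molecules, by 1.9 kcal/mol; both barriers are in electronic energy in the gas phase. For the next one, set against B3LYP-D3(BJ)/def2-SVP, B3LYP/def2-SVP//B3LYP-D3(BJ)/def2-SVP raises the barrier, counted from the separated molecules, by 4.5 kcal/mol; both barriers are in electronic energy in the gas phase. With the third, set against B3LYP-D3(BJ)/def2-SVP, B3LYP-D3(BJ)/def2-TZVP//B3LYP-D3(BJ)/def2-SVP raises the barrier, counted from the separated molecules, by 3.0 kcal/mol; both barriers are in electronic energy in the gas phase. Turning to the fourth, set against B3LYP-D3(BJ)/def2-SVP, M06-2X/6-311+G(d,p)//B3LYP-D3(BJ)/def2-SVP raises the barrier, counted from the separated molecules, by 4.6 kcal/mol; both barriers are in electronic energy in the gas phase. Finally, set against B3LYP-D3(BJ)/def2-SVP, M06-2X/def2-TZVP//B3LYP-D3(BJ)/def2-SVP raises the barrier, counted from the separated molecules, by 7.9 kcal/mol; both barriers are in electronic energy in the gas phase.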